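The molecule is a peroxy acid whose carbonyl carbon is joined to a vinylic carbon that bears a hydroxyl group and a terminal methylene group; the product is a ketene with a hydroperoxymethyl group on the same hydroxyl-bearing carbon.
`O[O:9][C:2](=[O:1])[C:7](O)=[CH2:5]>>O[O:9][CH2:5][C:7](O)=[C:2]=[O:1]`
In the step the hydroperoxy group changes its carbon: C5-O9 forms and C2-O9 breaks.
Reactant end of the path, transition state, product end: in that order, the labelled atoms' IAO charges, at B3LYP-D3(BJ)/def2-SVP, in e: C5 -0.32, -0.05, -0.03; C7 0.15, 0.02, -0.02; C2 0.49, 0.40, 0.39; O9 -0.16, -0.23, -0.23; O1 -0.42, -0.36, -0.27.
C7 is the vinylic carbon in the middle of the chain, carrying the hydroxyl group and joined to both the carbonyl carbon and the methylene carbon, and the largest shift toward negative charge among the labelled atoms on the way to the transition state is C7's: 0.13 e.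
C5 is the terminal methylene carbon of the drawn double bond, the atom to which the peroxide oxygen O9 becomes attached, and the largest shift toward positive charge among the labelled atoms on the way to the transition state is C5's: 0.27 e.
Of the whole shift in charge on the labelled atoms the larger part lies before the transition state.
The Wiberg bond orders (IAO basis, at B3LYP-D3(BJ)/def2-SVP) of the bonds that change, again at the reactant end of the path, the transition state and the product end: C5-O9 0.02, 0.47, 0.98; C2-O9 1.07, 0.48, 0.00; C7-C5 1.76, 1.26, 0.97; C2-C7 1.00, 1.37, 1.64; C2-O1 1.73, 1.87, 2.05.
C5-O9 joins the methylene carbon to the inner oxygen of the hydroperoxy group, and C5-O9 makes up 72% of the stretching of the two forming and breaking bonds in the transition state's imaginary mode (710i cm-1): the largest share.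
The Wiberg orders of an atom's own changing bonds, summed at the reactant end of the path, then at the transition state, then at the product end: C7 (C7-C5 and C2-C7): 2.76, 2.63, 2.61, with a value at the transition state that is neither its lowest nor its highest by as much as 0.10; C5 (C5-O9 and C7-C5): 1.78, 1.73, 1.95, with a value at the transition state that is neither its lowest nor its highest by as much as 0.10.
Four of the labelled atoms, C2, C7, C5 and O9, form the ring of the transition state, with the carbonyl oxygen O1 outside it, and passing through this ring has a barrier in electronic energy above the minimum at the reactant end of the path at ωB97M-V/def2-TZVP//B3LYP-D3(BJ)/def2-SVP in the gas phase that comes to 73.1 kcal/mol.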